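What does the transition state of `CSc1[c:9](nc(c(N)n1)C(N=C(N)N)=O)[Cl:1].c1cc[n-:4]c1>>NC(N)=NC(=O)c1n[c:9](c(SC)nc1N)-[n:4]1cccc1.[Cl-:1]` look like, and how high is its barrier?

On seeing these structures, the forecaster thought that the ring would give the incoming anion only limited help. The forecaster reasoned that the ring nitrogen next to C9 could take up negative charge, while the second ring nitrogen would act mainly by induction. The forecaster judged the amino group para to C9 to be deactivating, since it would push electron density onto the attacked position. The acylguanidine group was thought to be a real acceptor, but it should take up the charge poorly from its place meta to C9. The forecaster reasoned that the charge spread over the pyrrolide ring would make it a poor donor. The forecaster concluded that both the ring and the nucleophile should raise the barrier, and it guessed a value in free energy. The forecaster reasoned that the same two points should make the transition state fairly late. The forecaster expected C9-N4 to be nearly formed there, and it expected C9-Cl1 to be clearly stretched because chloride would depart readily once the ring had taken up the charge.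

The step is an attack by an anion at an aromatic carbon that carries a halogen.

Look at what is drawn. The substrate is a six-membered ring with two ring nitrogens. C9 carries the chlorine, and its neighbours are a ring nitrogen and the carbon bearing the methylthio group. The pyrrolide is a five-membered ring with the negative charge drawn on N4. Two bonds change: C9-N4 forms and C9-Cl1 breaks. In the products N4 is bonded to C9, and chloride stands apart as an anion.

Energies come next. Energies are gas-phase free energy (1 atm, 298 K, low modes after Grimme), measured from the two partners' complex, unless said otherwise. Coordinates and energies are those of a neural network potential, OrbMol v2.

For this step the calculation returns a barrier of 21.4 kcal/mol. The blind guess of 21.0 kcal/mol for the barrier ended up 0.4 kcal/mol too low. The step also carries a reaction energy of -33.7 kcal/mol from the first minimum to the last, with the products still together as one complex. The path was followed from a single initial conformer.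

How far have the two bonds changed at the saddle point? Charges and Wiberg bond orders are those of GFN2-xTB. The optimised structure has a C9-N4 bond order of 0.52 at the saddle point and a C9-Cl1 bond order of 0.85.

Now the distances, with the new bond taken up here. The product side shows a C9-N4 length of 1.42 Å at the product end, and the saddle point shows C9-N4 at 1.82 Å in the transition state. The forecast of 1.88 Å for C9-N4 ended up 0.06 Å too long.

The bond to chlorine remains. Computed values are C9-Cl1 at 1.74 Å at the path's start and C9-Cl1 at 1.83 Å in the transition state. The guess of 2.10 Å for C9-Cl1 turned out 0.27 Å too long. The potential stands in for ωB97M-V in def2-TZVPD. The energy of the saddle point was lowered by three tenths of a kcal/mol, to agree with DFT on related steps.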